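Two bonds have to be made in `C[c:11]1[n:4][cH:2][cH:1][n:5][n:3]1.C[C:6]([N+](=O)[O-])=[CH2:9]>>C[C@:11]12[N:4]=[CH:2][C@H:1]([N:5]=[N:3]1)[C@@:6](C)([N+](=O)[O-])[CH2:9]2`: C11-C9 and C1-C6. No bond has to be broken outright, and every other change at the reacting atoms is one of bond order. The partner `C[c:11]1[n:4][cH:2][cH:1][n:5][n:3]1` is a six-membered ring of C11, N4, C2, C1, N5 and N3, with a methyl group on C11 and a hydrogen on each of C1 and C2. The partner `[CH2:9]=[C:6](C)[N+](=O)[O-]` carries a methyl group and a nitro group on C6, and its double bond runs to the methylene end, C9.

Read around the ring, C11 and C1 stand opposite each other, linked through N4 and C2 along one path and through N3 and N5 along the other. The alkene supplies a third two-atom link between them. C9 joins C11, the ring carbon with the methyl group, and C6, with its nitro group, joins C1, the ring carbon with a hydrogen.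

The drawn product `C[C@:11]12[CH2:9][C@:6](C)([N+](=O)[O-])[C@H:1]([CH:2]=[N:4]1)[N:5]=[N:3]2` is therefore a bridged bicyclic skeleton. C11 and C1 are its bridgeheads, and three two-atom bridges connect them: N4 and C2, N3 and N5, C9 and C6. C11, C1 and C6 each end up with four different neighbours, which gives the product three stereocentres. The nitro group stays on C6, both methyl groups stay where they stood, and every atom of the two reactants is still present in the product.

How high is the barrier to this addition?

Energies are electronic, at B3LYP-D3(BJ)/def2-SVP; the barrier is counted from the complex of the two partners; each number in a solvent rests on single points at the gas-phase geometries and is set against the gas phase; 0.5 kcal/mol or less counts as about the same. The calculation gives the addition a barrier of 25.3 kcal/mol in the gas phase. Acetonitrile lowers the barrier by 0.7 kcal/mol in the conductor-like model and lowers it by 0.1 kcal/mol in SMD: the second counts as about the same as in the gas phase. Toluene lowers the barrier by 0.4 kcal/mol in the conductor-like model and raises it by 0.7 kcal/mol in SMD: the first counts as about the same as in the gas phase. Between the two solvents in the conductor-like model the barrier differs by 0.3 kcal/mol, which counts as about the same. By charge is meant the IAO charge. The labelled atoms are C11, N4, C2, C1, N5 and N3 of the ring and C6 and C9 of the alkene; at them C11-C9 and C1-C6 form, C9-C6 drops to a single bond, N3-N5 and N4-C2 rise to double bonds, and C11-N3, C11-N4, N5-C1 and C2-C1 drop to single bonds. Signs aside, the labelled atoms bear about as much charge at the transition state as at the reactant end of the path. Take 100 steps computed alike whose labelled atoms bear about as much charge, signs aside, at the transition state: acetonitrile in the conductor-like model lowers the barrier in 54 of them, leaves it about the same in 33 and raises it in 13; this step is among the 54 with the lower barrier; in SMD acetonitrile leaves this step's barrier about the same.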